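I start with what the forecaster could see. It had the structures, the bonds that change, the level, the medium and the question. It had none of the calculated numbers. I write the drawing down: `c1ccc(C[C:6](=[O:3])[CH2:9][SiH3:7])nc1>>c1ccc(C[C:6]([O:3][SiH3:7])=[CH2:9])nc1`.

As drawn, from left to right, this step is a 1,3-shift of a silyl group from carbon to oxygen.

I read the two sides. On the left, Si7 is bonded to C9, and O3 is double-bonded to C6. On the right, Si7 is bonded to O3, and the double bond lies between C6 and C9. So Si7-O3 forms and Si7-C9 breaks. C6-O3 drops to a single bond. C9-C6 rises to a double bond. The pyridine ring is attached to C6 through a methylene.

Now I follow the forecaster's reasoning. The forecaster pictured silicon bridging C9 and O3 in one concerted move. It reasoned that trading a silicon-carbon bond for a stronger silicon-oxygen bond would release energy. It thought the methylene would cut the pyridine ring off from the reacting carbonyl. It assumed the small silyl group would offer no resistance. It argued that the tight bridge and the strong silicon-carbon bond would still hold the barrier up. The forecaster guessed a figure for the barrier on those points. It expected both partial bonds to be stretched at the transition state. It expected the silicon-oxygen bond to be still beyond its final length. It judged that the two partial bonds would have similar bond orders. The forecaster concluded that the transition state would be central.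

Now I turn to the calculation, and I fix the terms: the setting, unless another is named: electronic energy with zero-point energy, ωB97M-V/def2-TZVP//B3LYP-D3(BJ)/def2-SVP, the gas phase, with a barrier measured from the reactant at its lowest located minimum.

The height of the barrier comes next. One set of structures, the saddle point and the minima on both sides as optimised at B3LYP-D3(BJ)/def2-SVP, gives a barrier in electronic energy with zero-point energy above the reactant at its lowest located minimum in the gas phase of 32.9 kcal/mol at B3LYP-D3(BJ)/def2-SVP, 31.5 kcal/mol at PBE0-D3(BJ)/def2-SVP, 29.2 kcal/mol at PBE0-D3(BJ)/def2-TZVP, 32.0 kcal/mol at ωB97X-D/def2-TZVP and 29.1 kcal/mol at ωB97M-V/def2-TZVP. The blind forecast of 29.0 kcal/mol for the barrier in electronic energy with zero-point energy above the reactant at its lowest located minimum at ωB97M-V/def2-TZVP//B3LYP-D3(BJ)/def2-SVP in the gas phase lies 0.1 kcal/mol under the calculated value and counts as a hit.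

I note the balance of the step: the calculation places it at a reaction energy of -5.6 kcal/mol in electronic energy with zero-point energy between the reactant and the product, each at its lowest located minimum at ωB97M-V/def2-TZVP//B3LYP-D3(BJ)/def2-SVP in the gas phase.

Next, the medium. The barrier, counted from the reactant at its lowest located minimum, moves by 0.5 kcal/mol on the way from the gas phase into the SMD (solvation model based on density) continuum model of acetonitrile, at B3LYP-D3(BJ)/def2-SVP, in electronic energy: the two values count as about the same. The barrier, counted from the reactant at its lowest located minimum, moves by 0.7 kcal/mol on the way from the gas phase into the SMD (solvation model based on density) continuum model of toluene, at B3LYP-D3(BJ)/def2-SVP, in electronic energy: the two values count as about the same.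

Now the breaking bond. The computed path opens with Si7-C9 at 1.91 Å at the reactant end of the path. The optimised saddle point has Si7-C9 at 2.25 Å at the transition state. The forecast of 2.30 Å for Si7-C9 is 0.05 Å longer than the calculated value and counts as a hit.

I move to the forming bond. The path closes with Si7-O3 at 1.68 Å at the product end of the path. The transition state has Si7-O3 at 1.93 Å at the transition state. The forecast of 2.00 Å for Si7-O3 is 0.07 Å longer than the calculated value and counts as a hit.

I want the electrons now, and I define my terms: charges are IAO charges and bond orders are Wiberg bond orders in the IAO basis, at B3LYP-D3(BJ)/def2-SVP. On silicon I read a charge of 0.64 e on Si7 at the reactant end of the path, beside a charge of 0.76 e on Si7 at the transition state. On oxygen I read a charge of -0.41 e on O3 at the reactant end of the path, beside a charge of -0.51 e on O3 at the transition state.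

Then the bond orders. The two silicon contacts show an Si7-O3 bond order of 0.44 and an Si7-C9 bond order of 0.41. The carbon frame shows a C9-C6 bond order of 1.37 and a C6-O3 bond order of 1.36.

How far have the two silicon bonds come? Si7-O3 has made 55% of its change in bond order. Si7-C9 has made 54% of its change in bond order. I also note a synchronicity of 0.99 at the transition state. Along the path the bonds change in one stage.

The blind forecast that the transition state would be central holds: the saddle point is central.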